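The bonds to be made and broken are read off the drawn reaction `C[S@@:1](=[O:8])[S:6][CH2:5]C1CCCC1>>C[S:1][OH:8].C1CCC([CH:5]=[S:6])C1`. As drawn, from left to right, this step is a syn elimination of a thiosulfinate over five centres, giving a thiocarbonyl compound and a sulfenic acid. H5-O8 is the one new bond, and H5-C5 and S6-S1 break. The reactant `C[S@@:1](=[O:8])[S:6][CH2:5]C1CCCC1` is a single molecule with two sulfur atoms joined in a chain. S1 carries a methyl group, a double bond to O8 and a single bond to S6, and it is drawn as a stereocentre. S6 links S1 to C5, a methylene carbon that bears H5, a second hydrogen and a cyclopentyl ring. C5-S6 rises to a double bond, and S1-O8 drops to a single bond. At the saddle point the reacting atoms S1, S6, C5, H5 and O8 form a ring of five atoms. In the sulfenic acid `C[S:1][OH:8]`, O8 now bears the former H5, and S1, now two-coordinate, is no longer a stereocentre. In the thiocarbonyl compound `[S:6]=[CH:5]C1CCCC1`, C5 now bears one hydrogen. Both barriers are electronic energies in the gas phase, counted from the reactant at its lowest located minimum, on geometries from B3LYP-D3(BJ)/def2-SVP. This step's barrier is 25.0 kcal/mol at M06-2X/def2-TZVP and 26.9 kcal/mol at ωB97M-V/def2-TZVP: it moves by +1.9 kcal/mol. Computed alike, 96 steps of its class show a median move of +2.1 kcal/mol; eight of ten are found in the span from +1.8 kcal/mol to +2.2 kcal/mol: this step lies inside that span. The class's median added to the barrier at M06-2X/def2-TZVP estimates the barrier at ωB97M-V/def2-TZVP for a next step computed alike, 0.3 kcal/mol being the allowance: eight of ten or more of the counted steps lay inside. Left as it stands, this step's 25.0 kcal/mol at M06-2X/def2-TZVP lies 1.9 kcal/mol from its barrier at ωB97M-V/def2-TZVP; with the median added the sum reads 27.1 kcal/mol and misses by 0.2 kcal/mol: within the allowance. This step belongs to the 96 steps counted.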